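The question is which bonds change in this step, and what barrier it carries.

The reactant `C[S@:9](=[O:6])[C@@H:2]1C(=O)CCC[CH2:4]1` is a six-membered ring ketone. Its C2, a ring carbon with one hydrogen, carries a methylsulfinyl group through S9 and lies between the ketone carbon and C4. S9 also holds a methyl group and O6, drawn with a double bond, and C4 is a methylene carbon bearing H4. The reaction as drawn is `C[S@:9](=[O:6])[C@@H:2]1C(=O)CCC[CH2:4]1>>C[S:9][OH:6].O=C1CCC[CH:4]=[CH:2]1`. As drawn, from left to right, this step is a sulfoxide syn elimination.

H4 passes from C4 to O6: the H4-C4 bond breaks and the H4-O6 bond forms. The C2-S9 bond breaks as well, which takes the whole sulfur group off the ring. The C4-C2 bond rises to a double bond. One product is `C[S:9][OH:6]`, a sulfenic acid, with its oxygen now drawn singly bonded to sulfur. The other is `O=C1[CH:2]=[CH:4]CCC1`, a cyclic enone whose carbon-carbon double bond is attached to the ketone carbon at C2. Both C2 and S9 are drawn as stereocentres in the reactant, and the products have none.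

Barriers are told in electronic energy, at B3LYP-D3(BJ)/def2-SVP; each barrier stands above the reactant at its lowest located minimum; the structures are the gas-phase ones throughout, and a solvent model is laid on them in single-point calculations. For this step the calculation gives a barrier of 20.8 kcal/mol in a conductor-like polarizable continuum model of acetonitrile and of 20.3 kcal/mol in the SMD (solvation model based on density) continuum model of acetonitrile, and the shift is -0.5 kcal/mol. Among the steps counted for the class, 96 in all, the median of the shifts is -0.8 kcal/mol, and -1.0 kcal/mol to -0.4 kcal/mol is the span of eight in ten; this step, itself counted, lies within that span. If a further step of this class is in question, take 0.8 kcal/mol off the value in the conductor-like model of acetonitrile, and the result estimates that step's barrier in the SMD model of acetonitrile; the margin that goes with the estimate is 0.4 kcal/mol, the span's greatest distance from the median; such a margin leaves each model's own error aside. This step's barrier by the rule is 20.8 kcal/mol less 0.8 kcal/mol, which is 20.0 kcal/mol; the calculation in the SMD model of acetonitrile gives 20.3 kcal/mol, a distance of 0.3 kcal/mol, inside the margin; without the 0.8 kcal/mol of the rule the gap is 0.5 kcal/mol. On the same geometries the more reliable ωB97M-V/def2-TZVP puts this step's gas-phase barrier 15.1 kcal/mol higher than B3LYP-D3(BJ)/def2-SVP does.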